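Student: Which bonds change in this azide, and what can I take from its barrier?

Tutor: Let us begin with the groups on the reacting atoms, as drawn: `COc1ccc(/[CH:8]=[CH:6]/[CH2:4][N:1]=[N+:2]=[N-:5])cc1>>COc1ccc([C@H:8]([CH:6]=[CH2:4])[N:5]=[N+:2]=[N-:1])cc1`.

The step drawn here, read from left to right, is a [3,3]-sigmatropic shift of an allylic azide (Winstein rearrangement).

In the reactant, C4 is a methylene carbon that carries the azide group through N1, and it is joined to C6. C6 and C8 share a double bond, drawn trans, and each of them carries one hydrogen. On C8 sits a benzene ring with a methoxy group para to C8. N2 is the central nitrogen of the azide chain, and N5 is its free end. Between reactant and product, the new N5-C8 bond forms and N1-C4 breaks. C4-C6 rises to a double bond, and C6-C8 drops to a single bond. In the product, C4 is the methylene end of a vinyl group on C8, and N1 is the free end of the azide chain. C8 carries four different groups, namely hydrogen, N5, C6 and the benzene ring, and the drawing gives it one configuration.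

Every structure stays as optimised in the gas phase; a solvent model changes the energy alone; a barrier is counted from the reactant at its lowest located minimum; one level serves throughout, B3LYP-D3(BJ)/def2-SVP, and the energies are electronic.

The barrier of this step is 24.6 kcal/mol in the gas phase, 21.7 kcal/mol in a conductor-like polarizable continuum model of acetonitrile; that makes a shift of -2.9 kcal/mol.

Taking the 140 counted steps of the class together, eight of ten shifts lie from -2.6 kcal/mol to -0.7 kcal/mol, around a median of -1.7 kcal/mol; this step is one of the counted; it lies below that span.

As for a further step of this class, the barrier in the conductor-like model of acetonitrile is estimated as the one in the gas phase less 1.7 kcal/mol, in most cases within 1.0 kcal/mol (so far does the span reach from its median); the margin is on the shift alone, not on how true the continuum model is; at 1.0 kcal/mol the margin is over half of the median's 1.7 kcal/mol: the rule says which way the barrier shifts rather than how far.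

With this step's own numbers the rule reads 24.6 kcal/mol less 1.7 kcal/mol, or 22.9 kcal/mol; the calculation in the conductor-like model of acetonitrile gives 21.7 kcal/mol, and that leaves 1.2 kcal/mol, outside the margin; had nothing been taken off, 2.9 kcal/mol would lie between the two.

How often such an estimate holds was counted on some computed cases of the class; for further cases it may hold less often.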